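Which bonds change between the labelled atoms in `COC(=O)C[C:9](=[CH2:8])[CH-:4][N+:5]#[C:2]C>>COC(=O)C[C:9]1=[CH:4][N:5]=[C:2](C)[CH2:8]1`, and what barrier does the calculation give for this step in two kinds of calculation? The reactant carries a methyl group on C2, and C2 is joined to N5 by a triple bond. N5 bears the positive formal charge and is bonded to C4, a carbon with one hydrogen and the negative formal charge. C4 is bonded to C9, and C9 carries C8, a methylene end, through a double bond. The third substituent on C9 is a side chain: one methylene group leading to a methyl ester group. The five atoms C8, C9, C4, N5 and C2 form an open chain, with C8 and C2 at its two ends. As drawn, from left to right, this step is a 1,5-electrocyclisation of a C-vinyl nitrile ylide. One bond forms: C2-C8, the new bond between the two ends of that chain. C4-C9, a single bond in the reactant, rises to a double bond. C9-C8 drops to a single bond. C2-N5, drawn triple in the reactant, drops to a double bond. C4-N5 is drawn single on both sides of the arrow. No bond breaks as drawn. The product holds a five-membered ring of one nitrogen and four carbons. In that ring C2 bears the methyl group and C8 is a methylene group between C2 and C9, while C9 bears the ester side chain. C4 bears its one hydrogen, and neither C4 nor N5 carries a formal charge. Counted from the reactant at its lowest located minimum: electronic energies, gas phase, geometries from B3LYP-D3(BJ)/def2-SVP throughout. From B3LYP-D3(BJ)/def2-SVP to B3LYP-D3(BJ)/def2-TZVP this step's barrier goes from 15.1 kcal/mol to 13.6 kcal/mol: by -1.5 kcal/mol. Its class, 66 steps computed alike, has a median of -0.7 kcal/mol for that change, with eight of ten from -1.2 kcal/mol to -0.5 kcal/mol: this step lies under the lower end of that span. The barrier at B3LYP-D3(BJ)/def2-SVP with the class's median added came within 0.5 kcal/mol of the barrier at B3LYP-D3(BJ)/def2-TZVP in eight of ten or more of these steps: allow for as much on a next step of the class. For this step the sum is 14.4 kcal/mol and the barrier at B3LYP-D3(BJ)/def2-TZVP 13.6 kcal/mol: 0.8 kcal/mol apart, outside the allowance; taken as it is, the barrier at B3LYP-D3(BJ)/def2-SVP misses that at B3LYP-D3(BJ)/def2-TZVP by 1.5 kcal/mol; this step is one of the 66 steps counted.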